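`C[BH-:4](C)[N+:2](c1ccoc1)=[C:5](C)C>>C[B:4](C)[N:2](c1ccoc1)[CH:5](C)C`

`C[BH-:4](C)[N+:2](C(F)F)=[C:5](C)C>>C[B:4](C)[N:2](C(F)F)[CH:5](C)C`

The two reactions drawn here belong to one class: read from left to right, each is a hydride shift from boron to carbon in the Lewis adduct of a borane and an imine.

What stays the same in both reactions is the reacting core. In the 3-furyl member and in the difluoromethyl member alike, boron B4 carries two methyl groups and the hydrogen H4, and it is bonded to nitrogen N2. N2 is joined by a double bond to carbon C5, which carries two methyl groups of its own. As drawn, B4 has a formal negative charge and N2 a formal positive one. In the reaction, H4-C5 forms, B4-H4 breaks, and C5-N2 drops to a single bond.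

The one group that is changed is the third substituent on N2. It is attached to an atom of the C5-N2 bond itself, and N2 stands next to both B4 and C5. In the 3-furyl member this group is a furan ring, attached through a ring carbon that has no bond to the oxygen. That ring has five atoms, four carbons and one oxygen. In the difluoromethyl member the group is a single carbon bearing two fluorines and one hydrogen.

Each product is a neutral molecule. Its B4 holds two methyl groups and N2, its C5 holds the former H4 and two methyl groups, and its N2 holds B4, C5 and the changed group.

The numbers compared are electronic energies at B3LYP-D3(BJ)/def2-SVP; no structure is optimised anew in the solvent model: the geometries are the gas-phase ones; gaps of 1.0 kcal/mol or less are left uncalled; the two barriers have the same kind of zero: the reactant at its lowest located minimum.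

The 3-furyl member comes to a barrier of 24.2 kcal/mol in the gas phase, the difluoromethyl member to one of 20.7 kcal/mol; the difluoromethyl member's is the lower by 3.5 kcal/mol.

In a conductor-like polarizable continuum model of acetonitrile one finds a barrier of 26.3 kcal/mol for the 3-furyl member and of 22.1 kcal/mol for the difluoromethyl member: the difluoromethyl member has the lower barrier, by 4.2 kcal/mol.

The 3-furyl member's barrier moves by +2.1 kcal/mol from the gas phase to the conductor-like model of acetonitrile, the difluoromethyl member's by +1.4 kcal/mol; taken as the difluoromethyl member's barrier less the 3-furyl member's, the gap is -3.5 kcal/mol in the gas phase and -4.2 kcal/mol in the conductor-like model of acetonitrile, a move of 0.7 kcal/mol.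

For the 115 pairs counted in this class, which 80 reactions make up, 2.7 kcal/mol is the median size of a barrier's move and 0.5 kcal/mol that of a gap's; eight of ten gaps move by 1.0 kcal/mol or less; 75 of the pairs have a gap that is called in the gas phase: in the conductor-like model of acetonitrile the order is kept in 65 of these, turned round in none and too close to call in 10; this pair is one of those counted.

As for a further pair of this class, what the gap is in the gas phase serves as the estimate in the conductor-like model of acetonitrile, and eight of ten stay within 1.0 kcal/mol of that; against a gap's 0.5 kcal/mol, a barrier's own median move is 2.7 kcal/mol: twice as much or more; what is counted is what the change of medium does to a pair's gap, not the error of the continuum model.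

For this pair the gap's move is 0.7 kcal/mol: within the 1.0 kcal/mol that covers eight cases of ten; the order of the two holds, with the difluoromethyl member the lower in the gas phase as in the conductor-like model of acetonitrile.

How often such an estimate holds was counted on some computed cases of the class; for further cases it may hold less often.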